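Every bond and every stereocentre stays in place across this step, and start and end are drawn alike: `[NH:5](c1cncc(n1)-c1cc2c(n[nH]c2cc1)C)[C@H:7]1[CH2:2][C@@H:8]([OH:6])[CH2:1][CH2:4][CH2:3]1`. The moving part is the carbon ring C7-C3-C4-C1-C8-C2. The motion is a cyclohexane ring leaving its chair. On that ring we mark N5 at C7, which leads out to a pyrazine ring and a methylindazole, and the hydroxyl oxygen O6 at C8, with C2 between the carbons that carry them. In the chair, N5 on C7 is axial and O6 on C8 is axial. A chair with an axial group need not be the lower of the ring's two chairs. The two minima are a chair and a twist-boat. We keep those end points on the board as we name our source of numbers. Energies and coordinates stem from the neural network potential OrbMol v2.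

The forecaster saw N5 and O6 on the same face with only C2 between their carbons, and judged that an internal hydrogen bond in the gas phase offset the crowding, most likely from the hydrogen on N5 to O6, as the electron-poor pyrazine ring made that nitrogen a poor acceptor. That start therefore counted as a stabilised minimum. The forecaster took the bare ring as a baseline, with its barrier at a half-chair-like point and its twist-boat well below that barrier. Leaving the chair, the forecaster reasoned, relieved the crowding of N5 and O6 against each other and against the axial hydrogen on C4, which lowered both energies. Twisting also stretched the hydrogen bond and raised them by about as much, though a weakened contact might survive in the twist-boat. At the barrier, torsional strain around the flattening bonds seemed to dominate, and the remote aryl group hardly mattered. The forecaster therefore settled on a barrier near the parent ring's value and an end state well above the start.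

Now the calculation goes up on the board. The measure is gas-phase electronic energy, from the first minimum, except where stated. The path out of the chair crosses a 10.0 kcal/mol barrier in electronic energy. The path was followed from one starting conformer. The guess of 10.0 kcal/mol for the barrier in electronic energy met the computed value. The thermal correction leaves us with a barrier of 9.9 kcal/mol in free energy at 298 K, Grimme's treatment of low modes. The second minimum sits 5.1 kcal/mol above the first in electronic energy. The guess of 5.0 kcal/mol for the end minus the start in electronic energy was 0.1 kcal/mol too low. The free energy of the step at 298 K comes to 4.8 kcal/mol. Our ledger also carries a barrier of 4.9 kcal/mol in electronic energy for the way back. The ring's puckering amplitude is 0.55 Å in the chair, 0.57 Å at the top of the barrier and 0.76 Å in the twist-boat. The potential approximates ωB97M-V/def2-TZVPD. Our arrow ends at this minimum. This is the first leg of a ring inversion; the way on to the other chair was not computed.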